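The forecaster thought at once of a vinyl group hopping from one nitrogen to the other. I start from the same place and read the drawing myself.

The reactant is `[H]/[O+]=[N:7]\C(=C)[N:3]([CH:8]=C)[CH2-:9]`. N3 carries three carbon substituents: the central carbon, the vinyl carbon C8 and the methylene C9, which is drawn with a negative charge. N7 sits on that same central carbon and is drawn doubly bonded to a protonated, positively charged oxygen. The product is `C=C([N:7](O)[CH:8]=C)[N:3]=[CH2:9]`. No formal charges are left in it. I list what must happen. N7-C8 forms. C8-N3 breaks. C9-N3 rises to a double bond. The oxygen ends as a plain hydroxyl group on N7.

Now the forecast, step by step. The forecaster pictured C8 bridging the two nitrogens at the transition state. It reasoned that the lone pair on C9 could only go into a double bond to N3 if N3 gave up a substituent, and it thought the vinyl group would be the one to go. The forecaster judged that N7 would readily accept a new bond, since it belongs to the cationic end of the molecule. The forecaster argued that cancelling the two opposite charges should release a great deal of energy, so the transition state should come early. It expected the breaking bond to be only a little stretched there, and it expected the forming contact to be still long. The forecaster also assumed that the carbanion would push density onto N3 and so would weaken the bond to C8. From all this it guessed a low barrier for the shift.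

I turn to the calculation. I begin with geometry. I need a reference for the bond that goes, and the optimised structure has a C8-N3 distance of 1.43 Å at the reactant end of the path. At the saddle point I find a C8-N3 distance of 1.64 Å at the transition state. On this length, the forecast of 1.90 Å for C8-N3 is 0.26 Å longer than the calculated value. Next I take the bond that comes. The saddle point shows an N7-C8 distance of 1.77 Å. The forecast of 2.15 Å for N7-C8 is 0.38 Å longer than the calculated value. For scale, the finished bond appears as an N7-C8 distance of 1.40 Å at the product end of the path.

I check that this is a proper saddle point. It has a single imaginary frequency of 466i cm-1. In that motion, C8-N3 makes up 62% of the stretching of the two forming and breaking bonds in the imaginary mode.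

Now I ask how far the bonds have come. A word on definitions: the charges are IAO charges and the bond orders are of Wiberg's kind, in the IAO basis, at B3LYP-D3(BJ)/def2-SVP. I read N7-C8 with a bond order of 0.57 at the transition state and C8-N3 with a bond order of 0.67. The third bond shows up as C9-N3 with a bond order of 1.79. In terms of progress, N7-C8 stands at 50% of its change in bond order, and C8-N3 stands at 35% of its change in bond order. Averaged, the two forming and breaking bonds have made 43% of their change in bond order on average. As to where the saddle point lies on the path, the blind forecast that the transition state would be early does not hold: this is a central transition state.

I move to the energies. The convention: energies are given in electronic energy at ωB97M-V/def2-TZVP//B3LYP-D3(BJ)/def2-SVP in the gas phase, unless something else is named, and a barrier is counted from the minimum at the reactant end of the path. What does the whole step yield? The two ends are separated by a reaction energy of -40.9 kcal/mol in electronic energy between the minima at the two ends of the path at ωB97M-V/def2-TZVP//B3LYP-D3(BJ)/def2-SVP in the gas phase. Then the height of the climb, and I look at all three methods. The geometry method itself has a 28.4 kcal/mol barrier in electronic energy above the minimum at the reactant end of the path at B3LYP-D3(BJ)/def2-SVP in the gas phase. A second functional returns a 25.9 kcal/mol barrier in electronic energy above the minimum at the reactant end of the path at M06-2X/def2-TZVP//B3LYP-D3(BJ)/def2-SVP in the gas phase. The reference method yields a 23.9 kcal/mol barrier in electronic energy above the minimum at the reactant end of the path at ωB97M-V/def2-TZVP//B3LYP-D3(BJ)/def2-SVP in the gas phase. The blind forecast of 12.0 kcal/mol for the barrier in electronic energy above the minimum at the reactant end of the path at ωB97M-V/def2-TZVP//B3LYP-D3(BJ)/def2-SVP in the gas phase lies 11.9 kcal/mol under the calculated value.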